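Which bonds have to be made and broken in `CC(C)(c1cccc(F)c1)[C:7]#[CH:1].Cl[B:9](Cl)[Cl:6]>>CC(C)(c1cccc(F)c1)/[C:7](=[CH:1]/[B:9](Cl)Cl)[Cl:6]`, and what can be said of its barrier?

Two bonds have to be made, C1-B9 and C7-Cl6, and one has to be broken, B9-Cl6. The step drawn here, read from left to right, is a haloboration of an alkyne, boron and the halogen adding to one side over four centres. Take the two molecules in turn. The alkyne is `[CH:1]#[C:7]C(C)(C)c1cccc(F)c1`, and its triple bond runs between C1 and C7. C1 is the terminal carbon and bears a hydrogen atom. C7 bears a quaternary carbon, which carries two methyl groups and a six-membered benzene ring. That ring has a fluorine atom meta to the point of attachment. The partner is boron trichloride, `Cl[B:9](Cl)[Cl:6]`. B9 bears three chlorine atoms and no other group, and Cl6 is the one that changes partner. Neither reactant carries a formal charge. In the product, `CC(C)(/[C:7]([Cl:6])=[CH:1]/[B:9](Cl)Cl)c1cccc(F)c1`, C1 bears B9 and its hydrogen atom, B9 bears the two remaining chlorine atoms, and C7 bears Cl6 and the quaternary carbon. C1-C7 is drawn there as a double bond, with B9 and Cl6 cis to each other across it.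

Gas phase, electronic energies, barriers from the separated molecules; the geometries come from B3LYP-D3(BJ)/def2-SVP. Between B3LYP-D3(BJ)/def2-SVP and ωB97M-V/def2-TZVP this step's barrier moves by +4.8 kcal/mol: from 5.5 kcal/mol to 10.3 kcal/mol. Of its class 87 steps are computed alike: for them that move has a median of +4.5 kcal/mol, and eight of ten lie between +3.1 kcal/mol and +5.2 kcal/mol: this step lies inside that span. The ωB97M-V/def2-TZVP barrier of a next step computed alike is estimated from its B3LYP-D3(BJ)/def2-SVP barrier by adding the class's median, and 1.4 kcal/mol is the allowance: eight of ten or more of the steps counted came within the allowance. The bare distance between this step's two barriers is 4.8 kcal/mol; the sum comes to 10.0 kcal/mol with the median, 0.3 kcal/mol away: within the allowance. This step is one of the 87 steps counted.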